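Which groups sit on the reacting atoms of `[H]/N=[CH:3]/[O:4][CH:6]=O>>N=[CH2:3].O=[C:6]=[O:4]`? C3 carries one hydrogen of its own, a double bond to a nitrogen that bears a hydrogen, and O4. C6 is the carbon of a formate group: it carries H6, a carbonyl oxygen and O4. A carbon-hydrogen bond forms, a carbon-hydrogen bond breaks, a carbon-oxygen bond breaks and a carbon-oxygen single bond becomes a double bond: this pattern the step shares with the other members of its class, steps that start from one molecule, all from two public data sets, all recomputed alike. Of a structure only the changing bonds, and which of them have an atom in common, decide on membership; 9 non-hydrogen atoms is the largest member's size.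

What does the starting molecule become? `[H]/N=[CH:3]/[O:4][CH:6]=O` is a single molecule in which O4 is the link between the two carbons C3 and C6. It ends as two molecules, methanimine `C=N` and carbon dioxide `O=C=O`.

Which bonds change on that path? H6 leaves C6 and ends on C3: C6-H6 breaks and C3-H6 forms. The link between the two carbons is lost where C3-O4 breaks. O4-C6 rises to a double bond.

What is new in the products? C3 now bears two hydrogens, the former H6 among them, in the place of one hydrogen and O4. C6 now bears two double bonds to oxygen.

What shape do the reacting atoms take between these ends? At the saddle point C3, H6, C6 and O4 form a ring of four atoms.

The geometries come from B3LYP-D3(BJ)/def2-SVP; the barriers, electronic energies in the gas phase, count from the minimum at the reactant end of the path.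

Between M06-2X/def2-TZVP and ωB97M-V/def2-TZVP this step's barrier moves by -2.8 kcal/mol: from 74.0 kcal/mol to 71.2 kcal/mol. The class's own record, 64 steps computed alike: a median move of -2.3 kcal/mol, eight of ten from -2.9 kcal/mol to -1.5 kcal/mol: this step lies inside that span. The barrier at ωB97M-V/def2-TZVP of a next step computed alike is estimated by its barrier at M06-2X/def2-TZVP with the class's median added, give or take 0.8 kcal/mol: the sum lay that near in eight of ten or more of the steps counted. On this step itself the barrier at M06-2X/def2-TZVP lies 2.8 kcal/mol from the one at ωB97M-V/def2-TZVP; the median added brings it to 71.7 kcal/mol, 0.5 kcal/mol away: within the allowance. This step belongs to the 64 steps counted.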